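`N#CC[N:8]=[N+:5]=[N-:9].C[C:2]#[C:3]C#N`

Two bonds have to be made, N8-C3 and N9-C2, and as drawn neither molecule has a bond that must break outright: C3-C2 is the triple bond of the alkyne and stays on as a ring bond of the product, and N5-N9 is the outer link of the azide chain and stays on as a ring bond too. One molecule is a small azide, `N#CC[N:8]=[N+:5]=[N-:9]`. Its chain of three nitrogens runs N8, N5, N9. N8 is the inner nitrogen, drawn neutral, and it carries a methylene group, whose other bond goes to a cyano group. N5 in the middle carries the formal plus charge, and N9 at the end carries the formal minus charge. The other molecule is `C[C:2]#[C:3]C#N`, an alkyne with a different group at each end. C2 carries a methyl group. C3 carries a cyano group, joined to it by a single bond. Neither alkyne carbon bears a hydrogen.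

The product `C[c:2]1[n:9][n:5][n:8](CC#N)[c:3]1C#N` is a triazole, a five-membered ring of three nitrogens and two carbons. Going round it from the methyl-bearing carbon, the atoms run C2, N9, N5, N8, C3. The methyl group stays on C2, with N9 as its ring neighbour. The cyano group stays on C3. The methylene group, still joined to its cyano group, stays on N8. C3 and N8 are neighbours in the ring, so these two groups stand on adjacent ring atoms. N5 and N9 carry no group at all. Neither cyano group has a bond that changes: each is drawn the same way in the product as in the starting molecule.

For this reaction's class there is a card, counted over 56 reactions that we computed ourselves; as drawn, each is a 1,3-dipolar cycloaddition of an azide to an alkyne, and each has a path that joins its two ends; all of them pair an azide with an internal alkyne or ethyne. At ωB97M-V/def2-TZVP//B3LYP-D3(BJ)/def2-SVP in the gas phase, all energies are electronic; a barrier counts from the separated molecules. From 15.1 kcal/mol to 21.6 kcal/mol run the middle eight tenths of the card's barriers; the median of all is 20.0 kcal/mol. With each member left out in turn, the median of the others misses its barrier by 2.0 kcal/mol on the mean and comes within two kcal/mol for 75% of them. Left out in its turn, this reaction is given 20.0 kcal/mol. The barrier from the calculation itself is 18.9 kcal/mol. Among the card's barriers this one lies inside the span that holds eight of ten. The estimate is 1.1 kcal/mol too high; this miss is smaller than the card's mean error, 2.0 kcal/mol. At the saddle point, N8-C3 measures 2.15 Å to 2.30 Å in eight of ten of the card's reactions, 2.23 Å by the card's estimate and 2.20 Å in the calculation; N9-C2 measures 2.12 Å to 2.25 Å in eight of ten of the card's reactions, 2.16 Å by the card's estimate and 2.12 Å in the calculation. The saddle point is early, judged by how far the bond changes have come.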